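Which bonds change in `CC(=O)/[CH:3]=[N+:8](/C)[O-:1].C[C:6]#[C:4]Br>>CC(=O)[C@H:3]1[N:8](C)[O:1][C:4](Br)=[C:6]1C`, and how high is the barrier to that change?

Let us start with the bonds. Two have to be made, C3-C6 and O1-C4, and each of them links the two molecules. C3-N8 drops to a single bond, and C6-C4 drops to a double bond.

Now look at where those labels sit. In the left-hand molecule, C3 carries a hydrogen and an acetyl group and is double-bonded to N8. N8 carries a methyl group and O1, and as drawn N8 has a formal positive charge and O1 a formal negative charge. So C3, N8 and O1 form a chain, and its two ends, C3 and O1, are the atoms that take on new partners.

In the right-hand molecule, C6 and C4 are joined by a triple bond; C6 carries a methyl group and C4 a bromine atom. The labels tell us how the ends pair up: C3 joins the methyl-bearing carbon C6, and O1 joins the bromine-bearing carbon C4.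

Closing both links gives a product with a ring of five atoms as drawn, running C3, N8, O1, C4, C6 and back to C3. The product carries no formal charges. C3 now has four neighbours, namely the hydrogen, the acetyl carbon, N8 and C6, and it is drawn with one defined configuration. The bromine atom stays on C4, which is also bonded to O1, and the ring's double bond joins C4 and C6.

All of this belongs to one step, and in its transition state the acetyl carbonyl group is s-trans to the reacting C3-N8 double bond, with the reacting atoms in a ring of five atoms. Now for the height of the barrier.

Each number in a solvent rests on single points at the gas-phase geometries, in electronic energy at B3LYP-D3(BJ)/def2-SVP, and is set against the gas phase; the barrier is counted from the complex of the two partners; up to 0.5 kcal/mol counts as about the same.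

The calculation gives a barrier of 16.7 kcal/mol in the gas phase.

For acetonitrile, the conductor-like model raises the barrier by 1.2 kcal/mol; SMD raises it by 0.4 kcal/mol: the second counts as about the same as in the gas phase.

For toluene, the conductor-like model raises the barrier by 0.7 kcal/mol; SMD raises it by 0.1 kcal/mol: the second counts as about the same as in the gas phase.

Acetonitrile and toluene leave the barrier about where the other does, 0.5 kcal/mol apart, both in the conductor-like model.

By charge is meant the IAO charge.

The labelled atoms as drawn are O1, N8 and C3 of the acetyl-bearing molecule and C4 and C6 of the bromine-bearing one; at them C3-C6 and O1-C4 form, C3-N8 drops to a single bond, C6-C4 drops to a double bond, and N8-O1 is drawn as a single bond on both sides.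

The labelled atoms bear 0.24 e less charge, whatever its sign, at the transition state than at the reactant end of the path.

Of every 100 steps computed alike whose labelled atoms bear over 0.10 e less charge, signs aside, at the transition state, acetonitrile in the conductor-like model lowers the barrier in 31, leaves it about the same in 36 and raises it in 33: this step is one of the 33 with the higher barrier; in SMD acetonitrile leaves this step's barrier about the same.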